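Let us start with what is on the board: `C[N+:6](C)([CH2:9][C:2](Cl)=[CH2:1])[O-:8]>>C[N:6](C)[O:8][CH2:1][C:2](Cl)=[CH2:9]`. On the left, N6 carries two methyl groups, the oxygen O8 and the methylene carbon C9. N6 bears the formal plus charge and O8 the formal minus charge. C9 is joined to C2, which bears the chlorine, and C2 is drawn double to the methylene end C1. Reading across, we see the C9-N6 bond break and a new bond form at C1-O8. C1-C2 drops to a single bond, and C2-C9 rises to a double bond. On the right, the formal charges are gone, O8 stands between N6 and C1, and the chlorine is still on C2.

The step drawn here, read from left to right, is a [2,3]-Meisenheimer rearrangement of an allylic amine oxide.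

What would someone expect with only these drawings to go on? The forecaster reasoned that the charges on N6 and O8 would be neutralised in the product. It reasoned that nothing around the molecule would stabilise those charges in the reactant. The forecaster concluded that this would give the step its driving force. For the climb, the forecaster pictured a compact cyclic transition state. It pictured O8 as a strong nucleophile already positioned near C1. The forecaster reasoned that the chlorine on C2 would polarise the double bond and ease the attack at C1. It thought the two methyl groups on N6 would encourage the departure of C9.

Now we need numbers, so let us fix our terms: the level is ωB97M-V/def2-TZVP//B3LYP-D3(BJ)/def2-SVP in the gas phase, the energies are given in electronic energy and a barrier is counted from the reactant at its lowest located minimum, unless something else is named. For the saddle point between our two structures, the calculation finds a barrier that comes to 21.6 kcal/mol above the reactant at its lowest located minimum, in electronic energy at ωB97M-V/def2-TZVP//B3LYP-D3(BJ)/def2-SVP in the gas phase.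

The blind forecast of 15.0 kcal/mol for the barrier in electronic energy above the reactant at its lowest located minimum at ωB97M-V/def2-TZVP//B3LYP-D3(BJ)/def2-SVP in the gas phase lies 6.6 kcal/mol under the calculated value.

Next question: what happens to the barrier when only the energy method changes? With the saddle point and the minima on both sides kept as optimised at B3LYP-D3(BJ)/def2-SVP, the barrier in electronic energy above the reactant at its lowest located minimum in the gas phase comes to 10.6 kcal/mol at B3LYP-D3(BJ)/def2-SVP, 13.4 kcal/mol at PBE0-D3(BJ)/def2-SVP, 16.8 kcal/mol at PBE0-D3(BJ)/def2-TZVP, 16.5 kcal/mol at ωB97X-D/def2-SVP and 21.6 kcal/mol at ωB97M-V/def2-TZVP. We can write the shifts on the board one by one. Our opening line is this: with B3LYP-D3(BJ)/def2-SVP as the reference, PBE0-D3(BJ)/def2-SVP//B3LYP-D3(BJ)/def2-SVP gives a barrier, counted from the reactant at its lowest located minimum, that is 2.8 kcal/mol higher, in electronic energy in the gas phase. Beneath it we write the next entry: with B3LYP-D3(BJ)/def2-SVP as the reference, PBE0-D3(BJ)/def2-TZVP//B3LYP-D3(BJ)/def2-SVP gives a barrier, counted from the reactant at its lowest located minimum, that is 6.2 kcal/mol higher, in electronic energy in the gas phase. The remaining entry completes the column: with B3LYP-D3(BJ)/def2-SVP as the reference, ωB97X-D/def2-SVP//B3LYP-D3(BJ)/def2-SVP gives a barrier, counted from the reactant at its lowest located minimum, that is 5.9 kcal/mol higher, in electronic energy in the gas phase.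

Now let us see where the step leads. The path ends with a reaction energy of -13.7 kcal/mol between the minima at the two ends of the path, in electronic energy at ωB97M-V/def2-TZVP//B3LYP-D3(BJ)/def2-SVP in the gas phase. The separate minima show a reaction energy of -13.7 kcal/mol between the reactant and the product, each at its lowest located minimum, in electronic energy at ωB97M-V/def2-TZVP//B3LYP-D3(BJ)/def2-SVP in the gas phase. Our reference gives a reaction energy of -17.3 kcal/mol between the minima at the two ends of the path, in electronic energy at B3LYP-D3(BJ)/def2-SVP in the gas phase.

The blind forecast of -36.0 kcal/mol for the reaction energy in electronic energy between the reactant and the product, each at its lowest located minimum at ωB97M-V/def2-TZVP//B3LYP-D3(BJ)/def2-SVP in the gas phase lies 22.3 kcal/mol under the calculated value.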